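`C1CC1[N+:2](=[CH2:6])[O-:7].O=C1OC[CH:9]=[CH:3]1`

How much does the group on N2 matter when these nitrones add to one and the same lactone, and what else changes along with the barrier?

Let us begin with what the drawings show, before any energy comes in. The lactone partner is the same every time: `O=C1[CH:3]=[CH:9]CO1`, a five-membered ring that holds a carbonyl group and a ring oxygen. Its double bond runs between C3 and C9. C3 is joined to the carbonyl carbon, and C9 is joined to the ring methylene that carries the ring oxygen.

Facing it stands the nitrone, with three reacting atoms in a row: the methylene carbon C6, the nitrogen N2 and the oxygen O7. N2 carries the formal positive charge and O7 the formal negative charge. C6 is double-bonded to N2 and bears only hydrogens. N2 has one further neighbour, and that neighbour is the group that varies.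

Written out with its labels, the cyclopropyl case is `C1CC1[N+:2](=[CH2:6])[O-:7].O=C1OC[CH:9]=[CH:3]1>>O=C1OC[C@@H:9]2[O:7][N:2](C3CC3)[CH2:6][C@H:3]12`. The other three members pair up the same atoms. The new bonds are C6-C3 and O7-C9, two in all. C6-N2 drops to a single bond, and C3-C9 drops to a single bond. At the transition state the reacting atoms N2, C6, C3, C9 and O7 form a ring of five atoms. In the drawn product that new ring shares C3 and C9 with the lactone.

Now look at the four groups on N2. In `C=[N+]([O-])C1CC1` the nitrogen bears a cyclopropyl ring, attached through a ring carbon with one hydrogen. The allyl group of `C=CC[N+](=C)[O-]` begins with a methylene, and a carbon-carbon double bond starts on the next atom. The (methoxycarbonyl)methyl group of `C=[N+]([O-])CC(=O)OC` also begins with a methylene, and the next atom is the carbonyl carbon of a methyl ester. The ethyl group of `C=[N+]([O-])CC` is a methylene and a methyl, with no multiple bond at all.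

That gives two ways of sorting them. By the attaching atom, three members have a methylene on N2 and the cyclopropyl member has a ring carbon. By what lies beyond that atom, the allyl and the (methoxycarbonyl)methyl groups hold a multiple bond, and the ethyl group holds none. In every member the attaching carbon stands two bonds from C6 and two bonds from O7. None of the bonds inside the groups is among those that change.

What would someone expect from these drawings alone? Here is what a forecaster expected with the structures in hand and no number at all. The forecaster reasoned that the lactone double bond would be electron-poor. The forecaster argued that the filled orbital of the nitrone should reach into the empty orbital of that alkene. It reasoned that anything adding electron density to the nitrone should bring the barrier down, and that anything draining it should push the barrier up.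

The forecaster judged that the ethyl group would act as a plain alkyl donor, and that this member should have the lowest barrier. The forecaster thought that the cyclopropyl group would be a donor too, but that its ring arms would brush against the lactone and put this member just above ethyl. The forecaster argued that the vinyl end of the allyl group would withdraw slightly, and that this weaker donor should land third. The forecaster expected that the ester would lower the filled orbital of the nitrone and weaken the key interaction, and that the (methoxycarbonyl)methyl member would have the highest barrier of the four.

Now we can turn to the energies. For everything that comes next, unless something else is named, an energy here is an electronic energy at ωB97M-V/def2-TZVP on geometries from B3LYP-D3(BJ)/def2-SVP in the gas phase, and a barrier is counted from the separated molecules. Each member's transition state is the endo one; the exo paths are not compared here.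

The blind forecast that the barriers would rise in the order the ethyl member, the cyclopropyl member, the allyl member and the (methoxycarbonyl)methyl member does not hold: in rising order of the barrier in electronic energy above the separated molecules at ωB97M-V/def2-TZVP//B3LYP-D3(BJ)/def2-SVP in the gas phase: the allyl member, 7.2 kcal/mol, and the (methoxycarbonyl)methyl member, 7.8 kcal/mol, about the same; the ethyl member, 8.9 kcal/mol; the cyclopropyl member, 10.7 kcal/mol.

Across the four members the calculation finds a range of 3.5 kcal/mol between the lowest and the highest value of the barrier in electronic energy above the separated molecules at ωB97M-V/def2-TZVP//B3LYP-D3(BJ)/def2-SVP in the gas phase in the series.

The same transition states also have a second set of energies, and those span a range of 5.8 kcal/mol between the lowest and the highest value of the barrier in electronic energy above the separated molecules at B3LYP-D3(BJ)/def2-SVP in the gas phase in the series. Member by member, the calculation has a 5.8 kcal/mol barrier in electronic energy above the separated molecules at B3LYP-D3(BJ)/def2-SVP in the gas phase for the cyclopropyl member and a 1.4 kcal/mol barrier in electronic energy above the separated molecules at B3LYP-D3(BJ)/def2-SVP in the gas phase for the allyl member. Beside these stand a 0.0 kcal/mol barrier in electronic energy above the separated molecules at B3LYP-D3(BJ)/def2-SVP in the gas phase for the (methoxycarbonyl)methyl member and a 3.6 kcal/mol barrier in electronic energy above the separated molecules at B3LYP-D3(BJ)/def2-SVP in the gas phase for the ethyl member.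

Does the reaction energy change along with the barrier? In the calculation, in rising order of the reaction energy in electronic energy between the separate, relaxed molecules of the two sides at ωB97M-V/def2-TZVP//B3LYP-D3(BJ)/def2-SVP in the gas phase: the cyclopropyl member, -34.9 kcal/mol, and the ethyl member, -34.7 kcal/mol, and the allyl member, -34.4 kcal/mol, and the (methoxycarbonyl)methyl member, -34.2 kcal/mol, about the same.

The next quantity to ask about is the bond order. Bond orders are Wiberg bond orders in the IAO basis, at B3LYP-D3(BJ)/def2-SVP. Begin with the pair of forming bonds in each member. The two forming bonds have made 43% of their change in bond order on average at the transition state of the cyclopropyl member, and the two forming bonds have made 42% of their change in bond order on average at the transition state of the allyl member. For the remaining two, the two forming bonds have made 41% of their change in bond order on average at the transition state of the (methoxycarbonyl)methyl member, and the two forming bonds have made 43% of their change in bond order on average at the transition state of the ethyl member.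

Now separate the pair, bond by bond. C6-C3 has made 40% of its change in bond order at the transition state of the cyclopropyl member, and O7-C9 has made 45% of its change in bond order. Turning to the ester-bearing group, C6-C3 has made 38% of its change in bond order at the transition state of the (methoxycarbonyl)methyl member, and O7-C9 has made 44% of its change in bond order. The two members with a verdict on this point come next: O7-C9 and C6-C3 are about equally far along at the transition state of the ethyl member, and at the transition state of the allyl member, O7-C9 and C6-C3 are about equally far along.

How evenly do the bonds change overall? Each member has one number for that, and the calculation has a synchronicity of 0.94 at the transition state of the cyclopropyl member and a synchronicity of 0.95 at the transition state of the allyl member. Beside them stand a synchronicity of 0.92 at the transition state of the (methoxycarbonyl)methyl member and a synchronicity of 0.95 at the transition state of the ethyl member.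

And where on the path does the saddle point lie? The transition state is central in all four members.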